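`CC1(C)CC(=O)[N-:4][N+:5]1=[CH2:1].C/[CH:9]=[N:2]/C`

Two bonds have to be made, C1-N2 and N4-C9, in `CC1(C)CC(=O)[N-:4][N+:5]1=[CH2:1].C/[CH:9]=[N:2]/C>>CC1(C)CC(=O)[N:4]2[N:5]1[CH2:1][N:2](C)[C@@H:9]2C`. No bond breaks outright as drawn. C1-N5 drops to a single bond. N2-C9 drops to a single bond. As drawn, from left to right, this step is a 1,3-dipolar cycloaddition of an azomethine imine to an imine.

I take the left partner. Its five-membered ring runs through a carbon with two methyl groups, a methylene, a carbonyl carbon and two nitrogens. N4 sits next to the carbonyl carbon and carries the negative formal charge. N5 sits next to the carbon with the two methyl groups and carries the positive formal charge. N4 and N5 are bonded to each other. C1 stands outside the ring, double-bonded to N5, and bears two hydrogens. So the dipole runs over three atoms: N4, N5 and C1.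

Now the right partner. C9 bears a methyl group and one hydrogen. N2 bears a methyl group. C9 and N2 share a double bond. I pair the ends: C1 takes N2, and N4 takes C9. N5 gains no new bond. The drawn product has two five-membered rings sharing one bond. The shared bond joins the two nitrogens of the old ring. In the product, C9 has four different neighbours: the methyl group, a hydrogen, N2 and N4. The computed transition state is endo.

I fix my terms now: unless something else is named, barriers are counted from the complex of the two partners and given in electronic energy, in the gas phase, at B3LYP-D3(BJ)/def2-SVP. For the bonds, the bond orders are of Wiberg's kind, in the IAO basis.

I start at the reactant end and look at C1 and N2, then at N4 and C9. 26% of the way along the stretch of the path in which the bonds change, the electronic energy at B3LYP-D3(BJ)/def2-SVP in the gas phase lies 15.0 kcal/mol above the complex of the two partners; C1-N2 measures 2.33 Å (bond order 0.14), N4-C9 measures 2.43 Å (0.12).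

Where does the transition state lie? 53% of the stretch of the path in which the bonds change lies before the transition state. How high does it stand? The climb comes out as a barrier of 23.0 kcal/mol above the complex of the two partners, in electronic energy at B3LYP-D3(BJ)/def2-SVP in the gas phase. Beside it stands a barrier of 23.7 kcal/mol above the complex of the two partners, in electronic energy at ωB97M-V/def2-TZVP//B3LYP-D3(BJ)/def2-SVP in the gas phase. Is it early or late by the bond orders? Early or late is judged here by the bond orders: on average the two forming bonds have come 43% of their way at the transition state (early under 40%, late over 60%), which makes it central; the place on the way, in per cent of the stretch, is a second measure. On the form of the path, the path runs in one stage.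

Then I return to the same four atoms, C1, N2, N4 and C9. 76% of the way along the stretch of the path in which the bonds change, the electronic energy at B3LYP-D3(BJ)/def2-SVP in the gas phase lies 14.3 kcal/mol above the complex of the two partners; C1-N2 measures 1.58 Å (bond order 0.86), N4-C9 measures 1.94 Å (0.60). The path goes on beyond the point at 76% of that stretch: the energy there is still 33.9 kcal/mol above the minimum at the product end of the path. The step comes out with a -19.6 kcal/mol reaction energy between the minima at the two ends of the path, in electronic energy at B3LYP-D3(BJ)/def2-SVP in the gas phase.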